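Which bonds have to be made and broken across `COCC[C@@:9]1([O:1]C)[N:3]=[N:6]1>>COCC[C:9][O:1]C.[N:3]#[N:6]`? C9-N3 and C9-N6 are lost, and no pair of atoms that stands apart on the left is newly joined on the right.

As drawn, from left to right, this step is a loss of dinitrogen from a diazirine to a carbene.

What is the molecule on the left? It is a three-membered ring of one carbon and two nitrogens. The ring carbon is C9, and the two nitrogens, N3 and N6, share a double bond.

What else sits on C9? It carries a methoxy group, bound through O1, and a chain of two methylene units that ends in a second methoxy group.

What stands on the right? There are two separate molecules. One is dinitrogen, with a triple bond between N3 and N6. The other is the carbene, in which C9 has two neighbours, O1 and the chain's methylene carbon.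

Reaction energies are differences between the separate, relaxed molecules of the two sides; all energies are electronic energies in the gas phase; one set of geometries, optimised at B3LYP-D3(BJ)/def2-SVP, serves both levels. The reaction energy of this step is 4.6 kcal/mol at B3LYP-D3(BJ)/def2-SVP, -2.1 kcal/mol at ωB97M-V/def2-TZVP, a shift of -6.7 kcal/mol; so the reaction energy changes sign with the level. Over 107 counted steps of this class, the median shift is -6.2 kcal/mol, with eight of ten between -6.8 kcal/mol and -5.3 kcal/mol; this step is among those counted and lies inside that span. Given a further step of the class, take 6.2 kcal/mol off its reaction energy at B3LYP-D3(BJ)/def2-SVP to estimate the one at ωB97M-V/def2-TZVP, give or take 0.9 kcal/mol, as far as that span reaches from the median; the margin tells how well the one level can stand in for the other in this class, not how accurate either is. This step by the rule: 4.6 kcal/mol less 6.2 kcal/mol comes to -1.6 kcal/mol; the value computed at ωB97M-V/def2-TZVP is -2.1 kcal/mol; the two values lie 0.5 kcal/mol apart, inside the margin.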